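`CC[C:1](c1n[nH]c2ccc(-c3ccccc3Cl)cc12)=[O:3].[IrH+:5]<-1<-2<-3<-4<-5(<-[cH]6[cH]5[cH]2[cH-]4[cH]36)[O:6]CC[NH:4]1C`

Next to Ir5 sit the hydride H5, a carbon ring, O6 and N4, with a short carbon chain joining O6 to N4 and completing a chelate ring around the metal. N4 carries a methyl group and the proton H4. The partner is a ketone: C1 holds O3, an ethyl group and an indazole ring, and that indazole carries a chlorophenyl group on its benzene ring. The step reads as follows: `CC[C:1](c1n[nH]c2ccc(-c3ccccc3Cl)cc12)=[O:3].[IrH+:5]<-1<-2<-3<-4<-5(<-[cH]6[cH]5[cH]2[cH-]4[cH]36)[O:6]CC[NH:4]1C>>CC[C@H:1](c1n[nH]c2ccc(-c3ccccc3Cl)cc12)[OH:3].[Ir+:5]<-1<-2<-3<-45([O:6]CC[N:4]5C)<-[cH]5[cH]1[cH]2[cH-]3[cH]54`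

The step is a transfer of two hydrogens, one from iridium and one from nitrogen, to a carbonyl group. As the drawing has it, C1-H5 and O3-H4 form while Ir5-H5 and N4-H4 break. The ligands on Ir5 at the start include cyclopentadienyl and an amino alkoxide. The whole is neutral, as the charges drawn on the metal and on its ring cancel. A neural network potential named OrbMol v2 supplied energies and structures. At the start and at the end the two molecules make up a single complex.

The forecaster saw the structures, the type of step, the method and a remark on the start, and no number. The forecaster judged the metal electron-rich, with the ring ligand and O6 both pushing density onto it, and took H5 to be strongly hydridic. It judged H4 acidic enough to pair with that hydride in one concerted outer-sphere transfer around a cyclic path. It treated the carbonyl as somewhat deactivated by the fused ring, which it took to be electron-poor (mistaken reasoning, as electron withdrawal activates a ketone toward hydride), and the ethyl group as mildly bulky, but it allowed that ring a favourable stacking contact with the cyclopentadienyl. It took the start to be a hydrogen-bonded encounter complex with H4 already held to O3, which left only the intrinsic cost of moving the hydride as the barrier. It pictured the hydride leading and the proton lagging, with O3 collecting H4 late, at a saddle point early to central. For the energy change, it set the lost carbon-oxygen double bond and aryl conjugation against the new carbon-hydrogen and oxygen-hydrogen bonds, and it counted donation from the amido nitrogen and the alcohol's contact with it as support for the metal product, giving a step slightly uphill overall.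

Now for the calculation itself. OrbMol v2 imitates ωB97M-V/def2-TZVPD; a small network taught at that level on like steps corrected the electronic energies. Zero-point energy is missing from the electronic energies, and a hydrogen moves in this step. Gas-phase electronic energy is meant, counted from the starting form. How large is the barrier? The step passes through a saddle point 23.5 kcal/mol above the start. The start is one located arrangement of the partners, in one conformer, which need not be the lowest. The guess for the barrier, 9.0 kcal/mol, turned out 14.5 kcal/mol too low. Where does the step end? The step ends 5.4 kcal/mol above its start, which leaves a return barrier of 18.1 kcal/mol. The guess for end minus start, 1.0 kcal/mol, ended up 4.4 kcal/mol too low.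

Where does the hydride stand at the saddle point? The hydride still bridges metal and carbon at the saddle point, nearer to carbon, while the proton is on the move. C1-H5 is 1.26 Å at the saddle and 1.10 Å after the step. The forecast of 1.60 Å for C1-H5 in the transition structure came out 0.34 Å too long. What happens on the iridium side of that hydride? Ir5-H5 goes from 1.59 Å before the step to 1.87 Å at the saddle. The guess of 1.71 Å for Ir5-H5 in the transition structure was 0.16 Å too short. How does the proton travel? N4-H4 runs from 1.02 Å before the step to 1.21 Å at the saddle. The angle N4-H4-O3 measures 167° in the transition structure. The saddle-point length of O3-H4 is left out, as the method fixes it less well. After the step O3-H4 reads 0.97 Å. What do the heavy-atom lengths do across the step? Before the step O3-C1 is 1.21 Å, at the saddle point 1.32 Å, after the step 1.41 Å. Ir5-N4 comes to 2.08 Å in the transition structure, against 2.15 Å before the step and 1.94 Å after the step. Ir5-O6 moves from 2.04 Å before the step to 2.00 Å in the transition structure and to 1.96 Å after the step. How do the two partners lie? In the arrangement computed, the aromatic ring on C1 faces the ring ligand of Ir5.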